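`O=c1o[cH:3][cH:9][cH:7][c:2]1C(F)(F)F.[CH:4]#[CH:8]>>O=C1O[C@H:3]2[CH:9]=[CH:7][C@:2]1(C(F)(F)F)[CH:4]=[CH:8]2`

`O=c1o[cH:3][cH:9][cH:7][c:2]1C(F)(F)F.FC(F)(F)[C:4]#[CH:8]>>O=C1O[C@@H:3]2[CH:9]=[CH:7][C@@:2]1(C(F)(F)F)[C:4](C(F)(F)F)=[CH:8]2`

The two reactions shown share their class: either one, taken from left to right as drawn, is a Diels-Alder reaction of a 2-pyrone with an alkyne.

Same in both: the pyrone on the left, a six-membered ring of five carbons and one oxygen, with its carbonyl carbon joined to the ring oxygen and to C2, and a trifluoromethyl group on C2. The ring oxygen is also bonded to C3, and from there the ring runs C3, C9, C7, C2. Beside the pyrone on each left-hand side stands an alkyne, C4 triple-bonded to C8. Each right-hand side is one molecule, a bridged bicycle.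

For the hydrogen member and the trifluoromethyl member alike, two bonds form: C2-C4 and C3-C8. No two atoms bonded on the left are unbonded on the right. C2-C7 drops to a single bond, C9-C3 drops to a single bond, and C7-C9 rises to a double bond. C4-C8 is triple on the left and double on the right. The new carbocycle has six members, and the carbonyl carbon with the ring oxygen spans it as a two-atom bridge.

The one changed group is on C4. In the hydrogen member C4 carries a hydrogen; in the trifluoromethyl member it carries a trifluoromethyl group. So on the left the group sits directly on an atom whose bonds change. On the right it is on that same C4, now bonded to C2, the carbon with the pyrone's trifluoromethyl group.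

For both members the reaction energy is taken between the separate, relaxed molecules of the two sides, right-hand side less left-hand side; the four numbers rest on the structures optimised in the gas phase; neither the kind of energy nor the level changes: each number is an electronic reaction energy at B3LYP-D3(BJ)/def2-SVP; two reaction energies within 1.0 kcal/mol of each other are too close to call; otherwise the more negative one is named as the lower.

The reaction energies in the gas phase are -38.8 kcal/mol (the hydrogen member) and -39.7 kcal/mol (the trifluoromethyl member): too close to call, the difference being 0.9 kcal/mol.

The hydrogen member's reaction energy in a conductor-like polarizable continuum model of acetonitrile amounts to -35.8 kcal/mol, the trifluoromethyl member's to -37.8 kcal/mol, so that the trifluoromethyl member lies 2.0 kcal/mol lower.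

On paper, the trifluoromethyl member's reaction forwards and the hydrogen member's backwards add up to an exchange, whose energy is the trifluoromethyl member's reaction energy less the hydrogen member's.

The hydrogen member's reaction energy shifts by +3.0 kcal/mol between the gas phase and the conductor-like model of acetonitrile; the trifluoromethyl member's shifts by +1.9 kcal/mol; with its sign, the difference is -0.9 kcal/mol before and -2.0 kcal/mol after the change, 1.1 kcal/mol apart.

The count for this class covers 533 pairs built from 315 reactions: the median sizes are 2.0 kcal/mol for the shift of a reaction energy and 0.5 kcal/mol for the change of a difference; in eight pairs out of ten the change stays at 0.9 kcal/mol or less; a lower member can be named in the gas phase in 414 pairs: in the conductor-like model of acetonitrile the same member is lower in 383, the other in none, and the call is too close in 31; the pairs counted for the class include this pair.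

Looking ahead to the next pair of this class, take the difference in the conductor-like model of acetonitrile to be its value in the gas phase: within 0.9 kcal/mol of that value eight times out of ten; the ranking is kept in 383 of 414 ranked pairs; for a single reaction energy the median shift is 2.0 kcal/mol: at least twice a difference's 0.5 kcal/mol; agreement between the two settings is counted; the accuracy of the continuum model is a separate matter.

Carried over unchanged, this pair's difference would be off by 1.1 kcal/mol, outside the 0.9 kcal/mol allowed; no ranking can be given in the gas phase; in the conductor-like model of acetonitrile the trifluoromethyl member is the lower.

How often such an estimate holds was counted on some computed cases of the class; for further cases it may hold less often.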